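At the reactant end of the path stands `C[C@@H:3]1[C:8](=[O:4])C[CH2:7]1`, with every bond still as drawn. It is a four-membered ring. C3 carries a methyl group and the hydrogen H3, and it is bonded within the ring both to the carbonyl carbon C8 and to the methylene carbon C7. O4 is doubly bonded to C8.

The product is `C[C+:3]=[C:8](C[CH3:7])[O-:4]`, an open chain. Reading one drawing against the other tells which bonds are involved. C3-C7 breaks, and that opens the ring. C3-H3 breaks and C7-H3 forms, so H3 passes from C3 to its former ring neighbour C7, which ends as a methyl end of the chain. As drawn, C8-O4 drops to a single bond and C3-C8 rises to a double bond, with a formal positive charge on C3 and a formal negative charge on O4. The atoms C3, H3 and C7 make up a three-membered ring at the transition state, and the carbon-oxygen bond lies outside that ring.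

What remains open? How are the changes of the three bonds around H3 placed along the path? Where does the transition state lie? How high is the barrier?

Two conventions are needed for the walk along the path. On the energies, the level is B3LYP-D3(BJ)/def2-SVP in the gas phase and the energies are given in electronic energy, unless something else is named; a barrier is counted from the minimum at the reactant end of the path. On the bonds, by bond order is meant the Wiberg bond order in the IAO basis, by charge the IAO charge.

The thing to look at now is the triangle of C3, H3 and C7, taken at a point in the opening part of the stretch. In the calculation, 25% into the stretch of the path in which the bonds change, the electronic energy at B3LYP-D3(BJ)/def2-SVP in the gas phase stands at 58.5 kcal/mol above the minimum at the reactant end of the path; C7-H3 is 1.63 Å long (bond order 0.13), C3-H3 is 1.13 Å long (0.79), C3-C7 is 2.12 Å long (0.68).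

How are the three changes placed along the stretch? For the ring bond, C3-C7 is half changed at 39% of the stretch of the path in which the bonds change. For the hydrogen's old bond, C3-H3 is half changed at 44% of that stretch, and for its new one, C7-H3 is half changed at 45% of that stretch. As to the form of the path, the path has a single stage.

Where is the top of the path? The computed profile shows that the transition state comes at 54% of the stretch of the path in which the bonds change. Judged by how far the bond changes have come, the transition state is late.

How do the atoms of the triangle stand at that place? There, 54% into the stretch of the path in which the bonds change, the electronic energy at B3LYP-D3(BJ)/def2-SVP in the gas phase stands at 69.5 kcal/mol above the minimum at the reactant end of the path; C7-H3 is 1.20 Å long (bond order 0.63), C3-H3 is 1.45 Å long (0.31), C3-C7 is 2.27 Å long (0.29).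

How high is the barrier, then? The path itself has a barrier in electronic energy above the minimum at the reactant end of the path at B3LYP-D3(BJ)/def2-SVP in the gas phase that comes to 69.5 kcal/mol. A single-point energy on the same geometries yields a barrier in electronic energy above the minimum at the reactant end of the path at ωB97M-V/def2-TZVP//B3LYP-D3(BJ)/def2-SVP in the gas phase that comes to 71.7 kcal/mol.

What is left is the far side of the top, where the distance between H3 and C3 and the gap between C3 and C7 are the things to watch, along with the energy. On that side, 75% into the stretch of the path in which the bonds change, the electronic energy at B3LYP-D3(BJ)/def2-SVP in the gas phase stands at 68.3 kcal/mol above the minimum at the reactant end of the path; C7-H3 is 1.14 Å long (bond order 0.82), C3-H3 is 1.73 Å long (0.13), C3-C7 is 2.42 Å long (0.14).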